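I want the bonds that change in `CO[C:7]1=[C:6](OC)[C@@H:8](C(F)F)[C:9]1=O>>CO[C:7](/[C:6](OC)=[CH:8]\C(F)F)=[C:9]=O`. C9-C8 breaks. C9-C7 rises to a double bond. C6-C8 rises to a double bond. C7-C6 drops to a single bond. I count four ring atoms in the drawn reactant: C6, C7, C8 and C9. A methoxy group stands on C6 and another on C7. The difluoromethyl group stands on C8, and C9 carries the oxygen of the carbonyl group. On the right of the arrow the ring is gone, and C9 still carries that oxygen.

As drawn, from left to right, this step is an electrocyclic ring opening of a cyclobutenone to a vinylketene.

Now I pin down the geometries. The saddle point and the minima on both sides were optimised at B3LYP-D3(BJ)/def2-SVP. Every other level here is a single point on those geometries. How high is the barrier at each level? What does each change of level do to it? Before I count, one convention: unless something else is named, an energy here is an electronic energy at B3LYP-D3(BJ)/def2-SVP in the gas phase, and a barrier is counted from the reactant at its lowest located minimum.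

I take the shifts now, and the basis set comes first. Going from B3LYP-D3(BJ)/def2-SVP to B3LYP-D3(BJ)/6-31G(d)//B3LYP-D3(BJ)/def2-SVP, in electronic energy in the gas phase, moves the barrier, counted from the reactant at its lowest located minimum, by 0.4 kcal/mol, which counts as about the same. Next I change the functional and stay on that second basis set. Going from B3LYP-D3(BJ)/def2-SVP to M06-2X/6-31G(d)//B3LYP-D3(BJ)/def2-SVP, in electronic energy in the gas phase, raises the barrier, counted from the reactant at its lowest located minimum, by 4.1 kcal/mol. My last level has a third functional, back on the original basis set. Going from B3LYP-D3(BJ)/def2-SVP to ωB97X-D/def2-SVP//B3LYP-D3(BJ)/def2-SVP, in electronic energy in the gas phase, raises the barrier, counted from the reactant at its lowest located minimum, by 6.8 kcal/mol.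

Now the barriers themselves, in the same order. I begin with the geometry's own level, where the step has a 29.4 kcal/mol barrier in electronic energy above the reactant at its lowest located minimum at B3LYP-D3(BJ)/def2-SVP in the gas phase. With the basis set changed, I write down a 29.0 kcal/mol barrier in electronic energy above the reactant at its lowest located minimum at B3LYP-D3(BJ)/6-31G(d)//B3LYP-D3(BJ)/def2-SVP in the gas phase. For the second functional the calculation has a 33.5 kcal/mol barrier in electronic energy above the reactant at its lowest located minimum at M06-2X/6-31G(d)//B3LYP-D3(BJ)/def2-SVP in the gas phase. The third functional gives a 36.2 kcal/mol barrier in electronic energy above the reactant at its lowest located minimum at ωB97X-D/def2-SVP//B3LYP-D3(BJ)/def2-SVP in the gas phase.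

What remains is the energy of the whole step, level by level. I start with a reaction energy in electronic energy between the separate, relaxed molecules of the two sides at B3LYP-D3(BJ)/def2-SVP in the gas phase that comes to 11.2 kcal/mol. Beside it I put a reaction energy in electronic energy between the separate, relaxed molecules of the two sides at B3LYP-D3(BJ)/6-31G(d)//B3LYP-D3(BJ)/def2-SVP in the gas phase that comes to 12.2 kcal/mol. Then comes a reaction energy in electronic energy between the separate, relaxed molecules of the two sides at M06-2X/6-31G(d)//B3LYP-D3(BJ)/def2-SVP in the gas phase that comes to 13.2 kcal/mol. I end with a reaction energy in electronic energy between the separate, relaxed molecules of the two sides at ωB97X-D/def2-SVP//B3LYP-D3(BJ)/def2-SVP in the gas phase that comes to 16.3 kcal/mol.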